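`CC(=O)c1ccc([C:5]#[N+:1][C-:6](C)[CH:9]=[CH2:4])cc1`

C5-C4, C5-N1, C9-C4, C6-C9: which of these bonds have to be made, and which have to be broken? Read the answer off the drawing: `CC(=O)c1ccc([C:5]#[N+:1][C-:6](C)[CH:9]=[CH2:4])cc1>>CC(=O)c1ccc([C:5]2=[N:1][C:6](C)=[CH:9][CH2:4]2)cc1`.

The step drawn here, read from left to right, is a 1,5-electrocyclisation of a C-vinyl nitrile ylide.

Start on the left, with the reactant. C5 carries a benzene ring with an acetyl group in the para position, and C5 is joined to N1 by a triple bond. N1 bears the formal plus charge and has a single bond to C6, which bears the formal minus charge. What else sits on C6? A methyl group and a vinyl group, in which C9 holds one hydrogen and the end carbon C4 holds two, with a double bond between C9 and C4.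

Which atoms react? The two ends of the chain C5, N1, C6, C9, C4. C5-C4 forms, and that is the one new bond of the step. Is any bond broken outright? None is: what remains are changes of order. C5-N1 drops from a triple to a double bond, C9-C4 drops to a single bond, and C6-C9 rises to a double bond.

And what is new on the right? An uncharged five-membered ring, with C4 now a methylene carbon between C5 and C9, and both formal charges gone.

Both barriers count from the reactant at its lowest located minimum, at B3LYP-D3(BJ)/def2-SVP in the gas phase, with geometries and harmonic frequencies of that level; in this class one molecule passes through the saddle point.

No vibration is ever at rest; what all of them keep at absolute zero is the zero-point energy, and its change enters the barrier.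

This step's barrier goes from 11.6 kcal/mol in electronic energy to 11.0 kcal/mol with zero-point energy: by -0.6 kcal/mol.

145 of this class's steps give a median correction of -0.4 kcal/mol; their middle four fifths span -0.6 kcal/mol to -0.2 kcal/mol; the step told here lies at the lower end of that range.

With only the electronic barrier of a further step in hand: take off 0.4 kcal/mol, keep 0.2 kcal/mol as margin; at least four of five counted steps lay inside.

Here: 11.2 kcal/mol with the median correction, 11.0 kcal/mol by the calculation: 0.2 kcal/mol apart, inside the margin.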